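In `C[B-:2](C)([CH3:4])[O:5][OH:7]>>C[B-:2](C)([O:5][CH3:4])[OH:7]`, C4-O5 forms, B2-O7 forms, C4-B2 breaks and O5-O7 breaks. As drawn, from left to right, this step is a 1,2-shift of a carbon group from boron to oxygen in the hydroperoxide adduct of a boronic ester or a borane, the kind of step met in its oxidation. Read off the drawing, the methyl carbon C4 starts on boron and ends on O5, while O7, with its hydrogen, starts on O5 and ends on B2. O5 keeps its bond to B2, the two remaining methyl groups stay on boron, and boron carries the formal negative charge at both ends.

Before anyone quotes a barrier for this step, three things have to be known. How high is the saddle point between these two structures? In which kind of energy is that height meant? From which point is it counted?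

The convention comes first: energies are given in electronic energy at ωB97M-V/def2-TZVP//B3LYP-D3(BJ)/ma-def2-SVP (with p functions on hydrogen) in a conductor-like polarizable continuum model of water, unless something else is named, and a barrier is counted from the reactant at its lowest located minimum; the geometries were optimised in that medium too. On that convention the step has a 29.9 kcal/mol barrier in electronic energy above the reactant at its lowest located minimum at ωB97M-V/def2-TZVP//B3LYP-D3(BJ)/ma-def2-SVP (with p functions on hydrogen) in a conductor-like polarizable continuum model of water.

Is that bare figure the one to quote? A careful reader starts with the vibrations. Going from electronic energy to electronic energy with zero-point energy at B3LYP-D3(BJ)/ma-def2-SVP (with p functions on hydrogen) in a conductor-like polarizable continuum model of water lowers the barrier, counted from the reactant at its lowest located minimum, by 1.9 kcal/mol. On that footing the step has a 28.0 kcal/mol barrier in electronic energy with zero-point energy above the reactant at its lowest located minimum at ωB97M-V/def2-TZVP//B3LYP-D3(BJ)/ma-def2-SVP (with p functions on hydrogen) in a conductor-like polarizable continuum model of water.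

What about enthalpy? Going from electronic energy to enthalpy at B3LYP-D3(BJ)/ma-def2-SVP (with p functions on hydrogen) in a conductor-like polarizable continuum model of water lowers the barrier, counted from the reactant at its lowest located minimum, by 1.6 kcal/mol. The saddle point then carries a 28.3 kcal/mol barrier in enthalpy above the reactant at its lowest located minimum at ωB97M-V/def2-TZVP//B3LYP-D3(BJ)/ma-def2-SVP (with p functions on hydrogen) in a conductor-like polarizable continuum model of water.

And what if free energy is the measure? Going from electronic energy to free energy (harmonic, 1 atm) at B3LYP-D3(BJ)/ma-def2-SVP (with p functions on hydrogen) in a conductor-like polarizable continuum model of water lowers the barrier, counted from the reactant at its lowest located minimum, by 2.5 kcal/mol. The step then has a 27.4 kcal/mol barrier in free energy (harmonic, 1 atm) above the reactant at its lowest located minimum at ωB97M-V/def2-TZVP//B3LYP-D3(BJ)/ma-def2-SVP (with p functions on hydrogen) in a conductor-like polarizable continuum model of water.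

What has to be known next is how the soft vibrations are handled. The treatment of low modes after Grimme gives each vibration an entropy between that of a harmonic oscillator and that of a free rotor, closer to the rotor the softer the vibration, while zero-point energy and enthalpy stay harmonic. With this treatment, going from electronic energy to free energy (low modes after Grimme, 1 atm) at B3LYP-D3(BJ)/ma-def2-SVP (with p functions on hydrogen) in a conductor-like polarizable continuum model of water lowers the barrier, counted from the reactant at its lowest located minimum, by 2.4 kcal/mol. The saddle point then carries a 27.5 kcal/mol barrier in free energy (low modes after Grimme, 1 atm) above the reactant at its lowest located minimum at ωB97M-V/def2-TZVP//B3LYP-D3(BJ)/ma-def2-SVP (with p functions on hydrogen) in a conductor-like polarizable continuum model of water.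

The standard state remains open. Harmonic vibrations with the other standard state bring a 27.4 kcal/mol barrier in free energy (harmonic, 1 M) above the reactant at its lowest located minimum at ωB97M-V/def2-TZVP//B3LYP-D3(BJ)/ma-def2-SVP (with p functions on hydrogen) in a conductor-like polarizable continuum model of water. The treatment of low modes with that same standard state brings a 27.5 kcal/mol barrier in free energy (low modes after Grimme, 1 M) above the reactant at its lowest located minimum at ωB97M-V/def2-TZVP//B3LYP-D3(BJ)/ma-def2-SVP (with p functions on hydrogen) in a conductor-like polarizable continuum model of water.

From where is the climb counted? One molecule reacts here, so the count starts from that molecule. A second starting point exists where the path itself begins, and from there the step has a 29.8 kcal/mol barrier in electronic energy above the minimum at the reactant end of the path at ωB97M-V/def2-TZVP//B3LYP-D3(BJ)/ma-def2-SVP (with p functions on hydrogen) in a conductor-like polarizable continuum model of water.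

Where does the step lead? The step shows a reaction energy of -77.2 kcal/mol in electronic energy between the minima at the two ends of the path at B3LYP-D3(BJ)/ma-def2-SVP (with p functions on hydrogen) in a conductor-like polarizable continuum model of water. The step has a reaction energy of -75.8 kcal/mol in electronic energy between the minima at the two ends of the path at ωB97M-V/def2-TZVP//B3LYP-D3(BJ)/ma-def2-SVP (with p functions on hydrogen) in a conductor-like polarizable continuum model of water.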